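Given `C[CH:9](C)[O:4][CH2:2][NH:3]C=O>>C[CH:9](C)[NH:3]C=O.[O:4]=[CH2:2]`, which bonds change, what does each molecule consist of, and what barrier does the step carry? C9-N3 has to be made, C9-O4 and C2-N3 have to be broken, and C2-O4 rises to a double bond. A carbon-nitrogen bond forms, a carbon-nitrogen bond breaks, a carbon-oxygen bond breaks and a carbon-oxygen single bond becomes a double bond: this pattern the step shares with the other members of its class, steps that start from one molecule, all from two public data sets, all recomputed alike. Of a structure only the changing bonds, and which of them have an atom in common, decide on membership; 10 non-hydrogen atoms is the largest member's size. The reactant is a single open-chain molecule, an ether with an isopropyl group on one side of O4 and a substituted methylene group on the other. C9 is the methine carbon of that isopropyl group and bears two methyl groups, one hydrogen and O4. C2 is the methylene carbon: it bears two hydrogens and links O4 to N3. N3 is the nitrogen of a formamide group, and besides C2 and the formyl carbon it carries one hydrogen. The reacting atoms lie in an open chain, C9, O4, C2, N3, with C9 and N3 at its ends. At the saddle point C9, O4, C2 and N3 form a ring of four atoms. The step gives two molecules. One is the formamide of isopropylamine, with the new bond C9-N3: N3 bears C9 where it bore C2. The other is formaldehyde, in which C2 bears its two hydrogens and the double bond to O4, and O4 has no other partner. Both barriers are electronic energies in the gas phase, counted from the minimum at the reactant end of the path, on geometries from B3LYP-D3(BJ)/def2-SVP. The barrier of this step: 82.9 kcal/mol at M06-2X/def2-TZVP; 80.5 kcal/mol at ωB97M-V/def2-TZVP; the move, -2.4 kcal/mol. Among the 128 steps of its class computed alike the median move is -2.5 kcal/mol; between -3.8 kcal/mol and -1.5 kcal/mol lie eight of ten: this step lies inside that span. For a next step of this class computed alike, add the class's median to its barrier at M06-2X/def2-TZVP and allow 1.3 kcal/mol either way for the barrier at ωB97M-V/def2-TZVP: eight of ten or more of the counted steps lay inside. Taken as it is, this step's barrier at M06-2X/def2-TZVP misses the one at ωB97M-V/def2-TZVP by 2.4 kcal/mol; once the median is added the distance is 0.1 kcal/mol (the sum: 80.4 kcal/mol): within the allowance. This step is one of the 128 steps counted.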